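Let us start with what is on the board, `COC[C@@H:7]1[CH:6]=[CH:1][CH2:5][O:8][C:9]1=O`. C7 carries the methoxymethyl group and stands next to the carbonyl carbon C9 of the ester group. C5 is a methylene carbon bonded to the ring oxygen O8, and C6 and C1 share the double bond between them. The ring is six-membered. The products are the diene `[CH2:5]=[CH:1]/[CH:6]=[CH:7]\COC` and carbon dioxide, `O=[C:9]=[O:8]`. We therefore see C7-C9 and C5-O8 break. C7-C6 and C1-C5 each rise to a double bond, O8-C9 rises to a double bond, and C6-C1 drops to a single bond.

The forecaster pictured one cyclic rearrangement of six electrons. The forecaster argued that the strong carbon-oxygen double bonds of carbon dioxide would make this extrusion considerably easier than breaking up a plain all-carbon ring. It expected the alkyl substitution on C7 to ease the climb a little further. The forecaster reasoned that those strong bonds and the new diene conjugation would outweigh the bonds given up. It expected the products to lie below the reactant in electronic energy.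

Now we need an energy scale. Unless something else is named, an energy here is an electronic energy at ωB97M-V/def2-TZVP on geometries from B3LYP-D3(BJ)/def2-SVP in the gas phase, and a barrier is counted from the reactant at its lowest located minimum. For our saddle point the calculation gives a barrier of 52.0 kcal/mol in electronic energy above the reactant at its lowest located minimum at ωB97M-V/def2-TZVP//B3LYP-D3(BJ)/def2-SVP in the gas phase. On the height of the climb, the blind forecast of 38.0 kcal/mol for the barrier in electronic energy above the reactant at its lowest located minimum at ωB97M-V/def2-TZVP//B3LYP-D3(BJ)/def2-SVP in the gas phase came out 14.0 kcal/mol too low. The overall change carries a reaction energy of 3.3 kcal/mol in electronic energy between the separate, relaxed molecules of the two sides at ωB97M-V/def2-TZVP//B3LYP-D3(BJ)/def2-SVP in the gas phase. The blind forecast of -6.0 kcal/mol for the reaction energy in electronic energy between the separate, relaxed molecules of the two sides at ωB97M-V/def2-TZVP//B3LYP-D3(BJ)/def2-SVP in the gas phase came out 9.3 kcal/mol too low.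

Let us stay with the same saddle point and change the kind of energy. Adding the zero-point term, we have a barrier of 49.6 kcal/mol in electronic energy with zero-point energy above the reactant at its lowest located minimum at ωB97M-V/def2-TZVP//B3LYP-D3(BJ)/def2-SVP in the gas phase. Moving on to enthalpy, we write a barrier of 49.7 kcal/mol in enthalpy above the reactant at its lowest located minimum at ωB97M-V/def2-TZVP//B3LYP-D3(BJ)/def2-SVP in the gas phase. The harmonic treatment gives a barrier of 49.9 kcal/mol in free energy (harmonic, 1 atm) above the reactant at its lowest located minimum at ωB97M-V/def2-TZVP//B3LYP-D3(BJ)/def2-SVP in the gas phase. The free energy of activation is the gap between the transition state and the reactant that enters the rate constant. With the low modes treated after Grimme, we get a barrier of 49.7 kcal/mol in free energy (low modes after Grimme, 1 atm) above the reactant at its lowest located minimum at ωB97M-V/def2-TZVP//B3LYP-D3(BJ)/def2-SVP in the gas phase. Changing the standard state, the harmonic treatment gives a barrier of 49.9 kcal/mol in free energy (harmonic, 1 M) above the reactant at its lowest located minimum at ωB97M-V/def2-TZVP//B3LYP-D3(BJ)/def2-SVP in the gas phase. The Grimme treatment then gives a barrier of 49.7 kcal/mol in free energy (low modes after Grimme, 1 M) above the reactant at its lowest located minimum at ωB97M-V/def2-TZVP//B3LYP-D3(BJ)/def2-SVP in the gas phase.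

Next we keep the geometries and change the method. On the geometries optimised at B3LYP-D3(BJ)/def2-SVP, the saddle point's and those of the minima on both sides, the barrier in electronic energy above the reactant at its lowest located minimum in the gas phase comes to 46.2 kcal/mol at B3LYP-D3(BJ)/def2-SVP, 44.1 kcal/mol at B3LYP-D3(BJ)/6-31G(d), 42.8 kcal/mol at B3LYP-D3(BJ)/def2-TZVP, 49.3 kcal/mol at ωB97X-D/6-311+G(d,p) and 52.0 kcal/mol at ωB97M-V/def2-TZVP. Taking the geometry's own level as our reference, going from B3LYP-D3(BJ)/def2-SVP to B3LYP-D3(BJ)/6-31G(d)//B3LYP-D3(BJ)/def2-SVP, in electronic energy in the gas phase, lowers the barrier, counted from the reactant at its lowest located minimum, by 2.1 kcal/mol. In the same comparison, going from B3LYP-D3(BJ)/def2-SVP to B3LYP-D3(BJ)/def2-TZVP//B3LYP-D3(BJ)/def2-SVP, in electronic energy in the gas phase, lowers the barrier, counted from the reactant at its lowest located minimum, by 3.3 kcal/mol. The remaining entry on the board is this: going from B3LYP-D3(BJ)/def2-SVP to ωB97X-D/6-311+G(d,p)//B3LYP-D3(BJ)/def2-SVP, in electronic energy in the gas phase, raises the barrier, counted from the reactant at its lowest located minimum, by 3.1 kcal/mol.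

The continuum media come at the end of our list. Going from the gas phase to a conductor-like polarizable continuum model of acetonitrile at B3LYP-D3(BJ)/def2-SVP, in electronic energy, lowers the barrier, counted from the reactant at its lowest located minimum, by 2.3 kcal/mol, and going from the gas phase to the SMD (solvation model based on density) continuum model of acetonitrile at B3LYP-D3(BJ)/def2-SVP, in electronic energy, lowers the barrier, counted from the reactant at its lowest located minimum, by 1.7 kcal/mol. Then, going from the gas phase to a conductor-like polarizable continuum model of toluene at B3LYP-D3(BJ)/def2-SVP, in electronic energy, lowers the barrier, counted from the reactant at its lowest located minimum, by 1.2 kcal/mol, and going from the gas phase to the SMD (solvation model based on density) continuum model of toluene at B3LYP-D3(BJ)/def2-SVP, in electronic energy, moves the barrier, counted from the reactant at its lowest located minimum, by 0.5 kcal/mol, which counts as about the same.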